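`CN(C)C(=O)[C@H:3]1[CH2:8][C:2](=O)[O:7]1>>CN(C)C(=O)[CH:3]=[CH2:8].O=[C:2]=[O:7]`

`O=[C:2]1[CH2:8][C@H:3](c2ccncc2)[O:7]1>>O=[C:2]=[O:7].c1cc([CH:3]=[CH2:8])ccn1`

Each of the two reactions drawn here, read from left to right, is a loss of carbon dioxide from a beta-lactone ([2+2] cycloreversion to an alkene).

The single change between the two structures is the group on C3: the dimethylcarbamoyl member carries there a carbonyl carbon bearing a dimethylamino nitrogen, and the 4-pyridyl member carries a pyridine ring, joined through the ring carbon opposite its nitrogen. Each reactant contains a four-membered ring of three carbons and one oxygen. Around that ring run C2, C8, C3 and O7: C2 is the lactone carbonyl carbon, C8 is a methylene carbon, and C3 is a stereocentre holding one hydrogen and the varied group. In both members, C8-C2 and C3-O7 break, which opens the ring into two fragments. C8-C3 rises to a double bond, and O7-C2 rises to a double bond as well. The varied group stands directly on C3, an atom of the breaking bond C3-O7, and its own bond to C3 stays intact. C2 and O7, with the carbonyl oxygen on C2, leave as carbon dioxide. C3 and C8 remain as a terminal alkene with the group on C3: the dimethylamide of acrylic acid in the dimethylcarbamoyl member, and a vinyl-substituted pyridine in the 4-pyridyl member.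

The kind of energy and the medium stay the same throughout: electronic energy, in the gas phase; both members' barriers are counted from the reactant at its lowest located minimum; both levels are asked on one set of geometries, optimised at B3LYP-D3(BJ)/def2-SVP; two barriers that lie 1.0 kcal/mol or less apart count as too close to call.

At M06-2X/def2-TZVP the barrier is 45.8 kcal/mol for the dimethylcarbamoyl member and 42.8 kcal/mol for the 4-pyridyl member; between the two lies a gap of 3.0 kcal/mol, the 4-pyridyl member being the lower.

The dimethylcarbamoyl member's barrier stands at 44.5 kcal/mol and the 4-pyridyl member's at 42.0 kcal/mol at ωB97M-V/def2-TZVP: the two lie 2.5 kcal/mol apart, and the 4-pyridyl member has the lower barrier.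

From M06-2X/def2-TZVP to ωB97M-V/def2-TZVP the dimethylcarbamoyl member's barrier moves by -1.3 kcal/mol and the 4-pyridyl member's by -0.8 kcal/mol; the 4-pyridyl member's barrier less the dimethylcarbamoyl member's makes a gap of -3.0 kcal/mol before the change and of -2.5 kcal/mol after, a move of 0.5 kcal/mol.

For the 196 pairs counted in this class, which 106 reactions make up, a barrier's move has a median size of 0.6 kcal/mol, a gap's move one of 0.3 kcal/mol, and eight of ten gaps move by no more than 0.5 kcal/mol; of the 145 pairs whose gap is called at M06-2X/def2-TZVP, the order is kept at ωB97M-V/def2-TZVP by 139, turned round by none and too close to call for 6; this pair is one of those counted.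

Where a further pair of the class comes in, the estimate of the gap at ωB97M-V/def2-TZVP is the gap at M06-2X/def2-TZVP, to within 0.5 kcal/mol in eight cases of ten; against a gap's 0.3 kcal/mol, a barrier's own median move is 0.6 kcal/mol: twice as much or more; these numbers are on the change of level alone, not on how true either level is.

With 0.5 kcal/mol, the move of this pair's gap lies within the 0.5 kcal/mol that eight of ten keep; the pair's order holds: the 4-pyridyl member has the lower barrier at M06-2X/def2-TZVP and at ωB97M-V/def2-TZVP.

How often such an estimate holds was counted on some computed cases of the class; for further cases it may hold less often.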